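`C/[C:8]([C:4]#N)=[C:1](\N)[N:7](C)C`

Four atoms, C1, N7, C4 and C8, form the ring of reacting atoms at the saddle point of this fragmentation. The starting molecule is `C/[C:8]([C:4]#N)=[C:1](\N)[N:7](C)C`. In it C1 and C8 are joined by a double bond. C1 carries an amino group and the dimethylamino nitrogen N7. C8 carries a methyl group and the cyano carbon C4. The products are `C[N:7](C)[C:4]#N` and `C[C:8]#[C:1]N`. The cyano group thus ends on the dimethylamino nitrogen, and what remains of the alkene is an alkyne bearing the amino and methyl groups.

Read from the drawn structures, the changes are these. N7-C4 forms. C8-C4 breaks, and N7-C1 breaks. One bond forms and two break in the same step, and the molecule comes apart into two fragments.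

The saddle point and the minima on both sides of it were optimised at B3LYP-D3(BJ)/def2-SVP in the gas phase; the other levels enter as single points on those structures. How high is the barrier of such an exchange across four atoms? By how much does the number differ when the level is changed? What happens when the dispersion term is left out, and what when both the functional and the basis set are replaced?

For all that comes next, energies are given in electronic energy at B3LYP-D3(BJ)/def2-SVP in the gas phase, unless something else is named, and a barrier is counted from the minimum at the reactant end of the path.

The shifts are taken in turn, beginning with the level that keeps the basis set of the optimisation. In electronic energy in the gas phase, the change from B3LYP-D3(BJ)/def2-SVP to B3LYP/def2-SVP//B3LYP-D3(BJ)/def2-SVP moves the barrier, counted from the minimum at the reactant end of the path, by 0.5 kcal/mol, which counts as about the same. The remaining level differs in both parts of its name. In electronic energy in the gas phase, the change from B3LYP-D3(BJ)/def2-SVP to M06-2X/def2-TZVP//B3LYP-D3(BJ)/def2-SVP raises the barrier, counted from the minimum at the reactant end of the path, by 5.5 kcal/mol.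

The barriers themselves stand in the same order of levels, headed by the level of the optimisation: the barrier in electronic energy above the minimum at the reactant end of the path in the gas phase, always with the saddle point and the minima on both sides as optimised at B3LYP-D3(BJ)/def2-SVP, comes to 87.6 kcal/mol at B3LYP-D3(BJ)/def2-SVP, 87.1 kcal/mol at B3LYP/def2-SVP and 93.1 kcal/mol at M06-2X/def2-TZVP.

The energy between the two ends of the path is a separate quantity. For the level of the optimisation the calculation yields a reaction energy in electronic energy between the minima at the two ends of the path at B3LYP-D3(BJ)/def2-SVP in the gas phase that comes to 50.5 kcal/mol. The single points with the same basis set lead to a reaction energy in electronic energy between the minima at the two ends of the path at B3LYP/def2-SVP//B3LYP-D3(BJ)/def2-SVP in the gas phase that comes to 48.1 kcal/mol. The remaining single points lead to a reaction energy in electronic energy between the minima at the two ends of the path at M06-2X/def2-TZVP//B3LYP-D3(BJ)/def2-SVP in the gas phase that comes to 45.8 kcal/mol.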